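`C[C:1]([CH3:4])=[C:2](C)[CH-:8][N+:10]#[C:5]c1ccoc1`

Where, between C4 and C5, does H4 stand at the saddle point of this step? The reaction as drawn is `C[C:1]([CH3:4])=[C:2](C)[CH-:8][N+:10]#[C:5]c1ccoc1>>C[C:1](=[CH2:4])/[C:2](C)=[CH:8]\[N:10]=[CH:5]\c1ccoc1`. As drawn, from left to right, this step is a [1,6] shift of hydrogen from a methyl group, cis to the dipole on the far carbon of the vinyl group, to the nitrile carbon of a C-vinyl nitrile ylide, giving a 2-azatriene.

In the reactant, C1 and C2 are joined by a double bond. C1 carries a methyl group and also C4, the methyl carbon that holds H4; C2 carries a methyl group and C8. C8 bears the formal negative charge and is bonded to N10, which bears the formal positive charge and is triple-bonded to C5. C5 carries the furan ring. In the product, the former H4 sits on C5.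

Two bonds are at stake as drawn: H4-C5 forms and H4-C4 breaks. Along the chain, C4-C1 rises to a double bond, C1-C2 drops to a single bond, C2-C8 rises to a double bond and N10-C5 drops from a triple to a double bond.

The charges are IAO charges and the bond orders are of Wiberg's kind, in the IAO basis, at B3LYP-D3(BJ)/def2-SVP. Several questions are then open. How long are the two bonds to H4 at the saddle point? Has one of them come further than the other? What charge does the travelling hydrogen carry? How high is the barrier, and where does the step end?

The transition state, with a single imaginary frequency of 993i cm-1, places the hydrogen at 1.45 Å for H4-C5 and 1.29 Å for H4-C4 at the transition state. The two ends of the path have H4-C4 at 1.11 Å at the reactant end of the path and H4-C5 at 1.10 Å at the product end of the path. Lengths of two separate bonds leave open how far each has come, and bond orders take up that question. The transition state has H4-C5 with a bond order of 0.37 at the transition state and H4-C4 with a bond order of 0.56. H4-C5 stands at 40% of its change in bond order, and H4-C4 stands at 41% of its change in bond order. H4-C4 and H4-C5 are about equally far along at the transition state. The saddle point is central, and the path has a single stage.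

The chain between the two carbons has its own values: the transition state has C4-C1 with a bond order of 1.24 at the transition state, C2-C8 with a bond order of 1.27 and C1-C2 with a bond order of 1.49.

What of the charge on the hydrogen in transit? The calculation assigns a charge of 0.13 e on H4 at the reactant end of the path and a charge of 0.13 e on H4 at the transition state. The carbon it leaves shows a charge of -0.39 e on C4 at the reactant end of the path and a charge of -0.36 e on C4 at the transition state. The carbon it reaches shows a charge of -0.07 e on C5 at the reactant end of the path and a charge of 0.00 e on C5 at the transition state.

That leaves the energy. What follows is electronic energy at B3LYP-D3(BJ)/def2-TZVP on geometries from B3LYP-D3(BJ)/def2-SVP in the gas phase, with each barrier counted from the minimum at the reactant end of the path, wherever nothing else is named. The calculation gives a 10.3 kcal/mol barrier above the minimum at the reactant end of the path, in electronic energy at B3LYP-D3(BJ)/def2-TZVP//B3LYP-D3(BJ)/def2-SVP in the gas phase. The step ends with a -22.5 kcal/mol reaction energy between the minima at the two ends of the path, in electronic energy at B3LYP-D3(BJ)/def2-TZVP//B3LYP-D3(BJ)/def2-SVP in the gas phase.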